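The case under discussion is drawn as `COc1cccc[n:4]1.N#C[CH2:3][Br:5]>>COc1cccc[n+:4]1[CH2:3]C#N.[Br-:5]`. The left side holds `COc1cccc[n:4]1`, a six-membered ring with one nitrogen. That nitrogen is N4, and the ring carbon next to N4 carries a methoxy group. The other partner is `N#C[CH2:3][Br:5]`, whose methylene carbon C3 bears Br5 and a cyano group. Both partners are drawn neutral. The N4-C3 bond forms and the C3-Br5 bond breaks. On the right, N4 in `COc1cccc[n+]1CC#N` carries a formal positive charge, and the bromine departs as `[Br-]`. As drawn, from left to right, this step is a Menshutkin-type alkylation of an azine at nitrogen by an alkyl halide.

The forecaster reasoned that the two groups would act on the barrier in opposite directions. The forecaster expected the cyano group on C3 to make this bromide a more reactive alkylating agent than a simple alkyl bromide. It reasoned that the methoxy group beside N4 would make the ring a poorer nucleophile than the parent ring. The forecaster expected that group to obstruct the approach to N4 as well. It judged that the barrier would come from a balance of these effects. For the reaction energy, the forecaster expected solvation of the small bromide anion and the delocalized cation to carry the step downhill. It expected the methoxy group and the alkyl group on the cation to temper that gain.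

The first question is how high the saddle point lies. For the energies that follow, the level is ωB97M-V/def2-TZVP//B3LYP-D3(BJ)/ma-def2-SVP (with p functions on hydrogen) in a conductor-like polarizable continuum model of acetonitrile and the energies are given in electronic energy, unless something else is named; a barrier is counted from the separated molecules; the geometries were optimised in that medium too. The calculation arrives at a barrier of 18.8 kcal/mol in electronic energy above the separated molecules at ωB97M-V/def2-TZVP//B3LYP-D3(BJ)/ma-def2-SVP (with p functions on hydrogen) in a conductor-like polarizable continuum model of acetonitrile. For this barrier, the blind forecast of 21.0 kcal/mol for the barrier in electronic energy above the separated molecules at ωB97M-V/def2-TZVP//B3LYP-D3(BJ)/ma-def2-SVP (with p functions on hydrogen) in a conductor-like polarizable continuum model of acetonitrile came out 2.2 kcal/mol too high.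

That figure rests on one zero, and the same saddle point can be referred to another. The reactant end of the path is a minimum of its own, the complex of the two partners. The saddle point then has a barrier of 21.3 kcal/mol in electronic energy above the complex of the two partners at ωB97M-V/def2-TZVP//B3LYP-D3(BJ)/ma-def2-SVP (with p functions on hydrogen) in a conductor-like polarizable continuum model of acetonitrile. The distance between the two zeros can also be read at the level on which the geometries were optimised. Counted from the complex of the two partners the barrier in electronic energy at B3LYP-D3(BJ)/ma-def2-SVP (with p functions on hydrogen) in a conductor-like polarizable continuum model of acetonitrile is 3.2 kcal/mol higher than counted from the separated molecules. One caution: in a basis of this size each partner borrows the other's basis functions once the two are close, which lowers the complex and the transition state by a few kcal/mol against the separated molecules (basis-set superposition).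

The second thing that varies on these geometries is the method and basis set of the energy. The barrier in electronic energy above the separated molecules in a conductor-like polarizable continuum model of acetonitrile, always with the saddle point and the minima on both sides as optimised at B3LYP-D3(BJ)/ma-def2-SVP (with p functions on hydrogen), comes to 11.1 kcal/mol at B3LYP-D3(BJ)/ma-def2-SVP (with p functions on hydrogen), 12.1 kcal/mol at B3LYP-D3(BJ)/def2-TZVP, 15.0 kcal/mol at PBE0-D3(BJ)/def2-TZVP and 18.8 kcal/mol at ωB97M-V/def2-TZVP.

Last comes the place where the step leads, taken from both of its ends. The separate species have a reaction energy in electronic energy between the separate, relaxed molecules of the two sides at ωB97M-V/def2-TZVP//B3LYP-D3(BJ)/ma-def2-SVP (with p functions on hydrogen) in a conductor-like polarizable continuum model of acetonitrile that comes to -11.4 kcal/mol. The blind forecast of -9.0 kcal/mol for the reaction energy in electronic energy between the separate, relaxed molecules of the two sides at ωB97M-V/def2-TZVP//B3LYP-D3(BJ)/ma-def2-SVP (with p functions on hydrogen) in a conductor-like polarizable continuum model of acetonitrile came out 2.4 kcal/mol too high. The path itself has a reaction energy in electronic energy between the minima at the two ends of the path at ωB97M-V/def2-TZVP//B3LYP-D3(BJ)/ma-def2-SVP (with p functions on hydrogen) in a conductor-like polarizable continuum model of acetonitrile that comes to -15.3 kcal/mol. The same path also has a reaction energy in electronic energy between the minima at the two ends of the path at B3LYP-D3(BJ)/ma-def2-SVP (with p functions on hydrogen) in a conductor-like polarizable continuum model of acetonitrile that comes to -19.7 kcal/mol.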